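Which groups sit on or next to the reacting atoms in `N#CC[C:9]#[N+:7][S-:3].C[C:5]1=[CH:4]CCC1=O>>C[C@:5]12C(=O)CC[C@H:4]1[S:3][N:7]=[C:9]2CC#N`? The step drawn here, read from left to right, is a 1,3-dipolar cycloaddition of a nitrile sulfide to an alkene.

What does the nitrile sulfide bring? Its reacting chain runs S3, N7, C9. S3 bears the formal negative charge and has N7 as its one neighbour. N7 bears the formal positive charge and is joined to C9 by a triple bond. C9 carries a cyanomethyl group: a methylene, then a cyano group, and neither of these is among the bonds that change.

What does the alkene bring? It is a methylcyclopentenone, a ring of five carbons with the double bond C5-C4 inside it. C5 bears the methyl group and is bonded to the carbonyl carbon of the ring. C4 bears one hydrogen and is bonded to a ring methylene.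

Which bonds change? Two bonds form. C9-C5 joins the carbon of the nitrile sulfide to the alkene carbon with the methyl group, and S3-C4 joins the sulfur to the alkene carbon with the hydrogen. C5-C4 drops to a single bond. C9-N7 is drawn triple on the left and double on the right. The formal charges on N7 and S3 are absent from the drawn product.

What is new in the product? It holds a new ring of five atoms, fused to the carbocycle. Its members are S3, N7, C9, C5 and C4, and the edge it shares with the carbocycle is C5-C4. C5 now bears four carbons and C4 now bears sulfur, while C9 keeps its cyanomethyl group.

Electronic energies in the gas phase, barriers from the complex of the two partners; both levels on geometries from B3LYP-D3(BJ)/def2-SVP. A complex of the two molecules lies 13.3 kcal/mol below them at B3LYP-D3(BJ)/def2-SVP, and the saddle point 1.5 kcal/mol below them: counted from the separated molecules the barrier would be negative, so the barriers here count from the complex. The depth of the complex is no sharp number here: in a double-zeta basis close partners borrow each other's basis functions, and that lowers both the complex and the transition state by a few kcal/mol against the separated molecules.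

From B3LYP-D3(BJ)/def2-SVP to ωB97M-V/def2-TZVP this step's barrier goes from 11.8 kcal/mol to 13.8 kcal/mol: by +2.0 kcal/mol. That move has a median of +2.8 kcal/mol in its class (667 steps computed alike) and runs from +1.7 kcal/mol to +4.0 kcal/mol in eight of ten: this step lies inside that span. In eight of ten or more of these steps the class's median, added to the barrier at B3LYP-D3(BJ)/def2-SVP, gave the barrier at ωB97M-V/def2-TZVP to within 1.2 kcal/mol: on a next step of the class computed alike allow for that much. For this step the sum is 14.6 kcal/mol and the barrier at ωB97M-V/def2-TZVP 13.8 kcal/mol: 0.8 kcal/mol apart, within the allowance; taken as it is, the barrier at B3LYP-D3(BJ)/def2-SVP misses that at ωB97M-V/def2-TZVP by 2.0 kcal/mol; this step is itself among the 667 steps counted.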